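`[n:7]1[n:2][cH:5][o:3][cH:1]1`

The step turns on O3-C5, the one bond that breaks, and no new bond is made in return. In the reactant `[n:7]1[n:2][cH:5][o:3][cH:1]1` this bond is part of a five-membered ring in which O3 lies between the two carbon atoms C1 and C5, and the two nitrogen atoms N7 and N2 close the other side. Once it is gone the ring is open, and the product `[N-:7]([N+:2]#[CH:5])[CH:1]=[O:3]` is a chain: C5 at one end, joined to N2 alone among the heavy atoms, then N7, then C1, and O3 at the other end. As drawn, N2 carries a positive formal charge and N7 a negative one, whereas the reactant is drawn with no formal charges. In the product N2-C5 is drawn as a triple bond and O3-C1 as a double bond. The whole change is written as `[n:7]1[n:2][cH:5][o:3][cH:1]1>>[N-:7]([N+:2]#[CH:5])[CH:1]=[O:3]`.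

The saddle point and the minima on either side of it were optimised at a single level, and each further level enters as a single point on those structures. As for conventions, the level is B3LYP-D3(BJ)/def2-SVP in the gas phase and the energies are given in electronic energy, unless something else is named; a barrier is counted from the minimum at the reactant end of the path.

How high is the barrier to opening the ring, and how far does the answer depend on the level at which the energy is evaluated? At the level of the geometries themselves the ring opening has a barrier in electronic energy above the minimum at the reactant end of the path at B3LYP-D3(BJ)/def2-SVP in the gas phase that comes to 42.6 kcal/mol. With the dispersion correction left out, the calculation finds a barrier in electronic energy above the minimum at the reactant end of the path at B3LYP/def2-SVP//B3LYP-D3(BJ)/def2-SVP in the gas phase that comes to 42.9 kcal/mol. The two remaining levels use another basis set. One of them yields a barrier in electronic energy above the minimum at the reactant end of the path at M06-2X/def2-TZVP//B3LYP-D3(BJ)/def2-SVP in the gas phase that comes to 50.0 kcal/mol. The other returns a barrier in electronic energy above the minimum at the reactant end of the path at ωB97M-V/def2-TZVP//B3LYP-D3(BJ)/def2-SVP in the gas phase that comes to 49.4 kcal/mol.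

What does the open chain cost relative to the ring? The optimisation level assigns the step a 33.5 kcal/mol reaction energy in electronic energy between the minima at the two ends of the path at B3LYP-D3(BJ)/def2-SVP in the gas phase. Next in the same order stands a 33.4 kcal/mol reaction energy in electronic energy between the minima at the two ends of the path at B3LYP/def2-SVP//B3LYP-D3(BJ)/def2-SVP in the gas phase. Then comes a 40.1 kcal/mol reaction energy in electronic energy between the minima at the two ends of the path at M06-2X/def2-TZVP//B3LYP-D3(BJ)/def2-SVP in the gas phase. The series closes with a 42.6 kcal/mol reaction energy in electronic energy between the minima at the two ends of the path at ωB97M-V/def2-TZVP//B3LYP-D3(BJ)/def2-SVP in the gas phase.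

There remain the differences in the barrier against the level of the geometries, taken in the same order. Going from B3LYP-D3(BJ)/def2-SVP to B3LYP/def2-SVP//B3LYP-D3(BJ)/def2-SVP, in electronic energy in the gas phase, moves the barrier, counted from the minimum at the reactant end of the path, by 0.3 kcal/mol, which counts as about the same. Going from B3LYP-D3(BJ)/def2-SVP to M06-2X/def2-TZVP//B3LYP-D3(BJ)/def2-SVP, in electronic energy in the gas phase, raises the barrier, counted from the minimum at the reactant end of the path, by 7.4 kcal/mol. Going from B3LYP-D3(BJ)/def2-SVP to ωB97M-V/def2-TZVP//B3LYP-D3(BJ)/def2-SVP, in electronic energy in the gas phase, raises the barrier, counted from the minimum at the reactant end of the path, by 6.8 kcal/mol.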